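`CC(=O)/[CH:8]=[N+:4](/C)[O-:1].C[Si](C)(C)[C:3]#[CH:6]`

The ring in which the bonds change has five atoms: O1, N4, C8, C6 and C3. Three of them, O1, N4 and C8, belong to one reactant, and the other two, C3 and C6, belong to the second. The reaction as drawn is `CC(=O)/[CH:8]=[N+:4](/C)[O-:1].C[Si](C)(C)[C:3]#[CH:6]>>CC(=O)[C@@H:8]1[N:4](C)[O:1][C:3]([Si](C)(C)C)=[CH:6]1`. The step drawn here, read from left to right, is a 1,3-dipolar cycloaddition of a nitrone to an alkyne.

In the nitrone, N4 carries a methyl group and a formal positive charge, O1 carries a formal negative charge, and C8 carries one hydrogen and an acetyl group. In the alkyne, C3 carries the trimethylsilyl group and C6 carries one hydrogen. Reading the two sides of the arrow, two bonds form: C8-C6 and O1-C3. The new ring closes through them, so the trimethylsilyl group ends up on the ring carbon next to O1 and the acetyl group on the ring carbon next to N4. C8-N4 is double on the left and single on the right, and C6-C3 is triple on the left and double on the right. Three things stay open: where the transition state lies, how high it stands, and whether the new bonds change together or one after the other.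

Throughout, bond orders are Wiberg bond orders in the IAO basis. Where on the way between the two sides does the transition state lie? 39% of the stretch of the path in which the bonds change lies before the transition state. As for its character, judged by how far the bond changes have come at the transition state, 35% on average (under 40% early, over 60% late), the transition state is early; the per cent of the stretch says where it lies on the way, which is another measure.

The energies enter here. What follows is electronic energy at B3LYP-D3(BJ)/def2-SVP in the gas phase, with each barrier counted from the complex of the two partners, wherever nothing else is named. How high is the barrier for joining C8 to C6 and O1 to C3? The calculation finds a barrier of 15.0 kcal/mol at B3LYP-D3(BJ)/def2-SVP in the gas phase, in electronic energy, above the complex of the two partners. Beside it stands a barrier of 17.2 kcal/mol at ωB97M-V/def2-TZVP//B3LYP-D3(BJ)/def2-SVP in the gas phase, in electronic energy, above the complex of the two partners.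

Do C8-C6 and O1-C3 change together or one after the other? Along the path O1-C3 lags behind C8-C6. In numbers, C8-C6 has made half of its change by 43% of the stretch of the path in which the bonds change, and O1-C3 has made half of its change by 60% of that stretch. Along the path the bonds change in one stage.

The two forming bonds stay in view. On C8-C6 and O1-C3, at 52% of the stretch of the path in which the bonds change, the electronic energy at B3LYP-D3(BJ)/def2-SVP in the gas phase is 11.8 kcal/mol above the complex of the two partners, with C8-C6 at 1.83 Å (bond order 0.64), O1-C3 at 2.14 Å (0.44). Staying with C8 and C6, and with O1 and C3, at 96% of that stretch the energy is -20.5 kcal/mol, with C8-C6 at 1.54 Å (bond order 0.95), O1-C3 at 1.50 Å (0.94). The point at 96% of that stretch is not the path's end: its energy stands 11.4 kcal/mol above the minimum at the product end of the path. The step has a reaction energy of -31.9 kcal/mol at B3LYP-D3(BJ)/def2-SVP in the gas phase, in electronic energy, between the minima at the two ends of the path.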